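In `C[N+:1](=[CH2:3])[CH2-:9]`, N1 carries a methyl group and is bonded to C3 and C9, two carbons that bear hydrogens alone, with a positive formal charge on N1 and a negative one on C9. In `C[C:7]#[C:8]c1ncco1`, the triple bond joins C7, which bears a methyl group, to C8, which bears an oxazole ring. The step as drawn is `C[N+:1](=[CH2:3])[CH2-:9].C[C:7]#[C:8]c1ncco1>>C[N:1]1[CH2:3][C:7](C)=[C:8](c2ncco2)[CH2:9]1`. Two bonds form, C3-C7 and C9-C8, and C3-N1 drops to a single bond. The product `C[N:1]1[CH2:3][C:7](C)=[C:8](c2ncco2)[CH2:9]1` holds a five-membered ring of N1, C3, C7, C8 and C9, with a double bond between C7 and C8.

The step drawn here, read from left to right, is a 1,3-dipolar cycloaddition of an azomethine ylide to an alkyne.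

The forecaster reasoned that the ylide had a high-lying occupied frontier orbital, and that donation into the empty orbital of the alkyne would govern the addition. The oxazole ring on C8 was expected to lower that empty orbital, and the methyl group on C7 should raise it slightly. The forecaster concluded that the ylide would add readily. It reasoned that two new sigma bonds and the quenching of the charge separation would make the step exothermic.

For the height of the saddle point, unless something else is named, barriers are counted from the complex of the two partners and given in electronic energy, in the gas phase, at ωB97M-V/def2-TZVP//B3LYP-D3(BJ)/def2-SVP. The calculation gives a 4.4 kcal/mol barrier at ωB97M-V/def2-TZVP//B3LYP-D3(BJ)/def2-SVP in the gas phase, in electronic energy, above the complex of the two partners. The blind forecast of 8.0 kcal/mol for the barrier in electronic energy above the complex of the two partners at ωB97M-V/def2-TZVP//B3LYP-D3(BJ)/def2-SVP in the gas phase came out 3.6 kcal/mol too high.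

One saddle point can be quoted in several kinds of energy, and the bare electronic energy is only the first of them. Zero-point energy comes next, with a 5.1 kcal/mol barrier at ωB97M-V/def2-TZVP//B3LYP-D3(BJ)/def2-SVP in the gas phase, in electronic energy with zero-point energy, above the complex of the two partners. The enthalpy of activation is the enthalpy of the saddle point minus that of its starting point, where each enthalpy is the electronic energy plus the zero-point and thermal terms at constant pressure. On this scale the step has a 4.1 kcal/mol barrier at ωB97M-V/def2-TZVP//B3LYP-D3(BJ)/def2-SVP in the gas phase, in enthalpy, above the complex of the two partners. Passing to free energy, the calculation yields a 7.0 kcal/mol barrier at ωB97M-V/def2-TZVP//B3LYP-D3(BJ)/def2-SVP in the gas phase, in free energy (harmonic, 1 atm), above the complex of the two partners. The treatment of the low modes enters with a 6.4 kcal/mol barrier at ωB97M-V/def2-TZVP//B3LYP-D3(BJ)/def2-SVP in the gas phase, in free energy (low modes after Grimme, 1 atm), above the complex of the two partners. The standard state comes last, with a 7.0 kcal/mol barrier at ωB97M-V/def2-TZVP//B3LYP-D3(BJ)/def2-SVP in the gas phase, in free energy (harmonic, 1 M), above the complex of the two partners and a 6.4 kcal/mol barrier at ωB97M-V/def2-TZVP//B3LYP-D3(BJ)/def2-SVP in the gas phase, in free energy (low modes after Grimme, 1 M), above the complex of the two partners.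

Where does the step lead? The path ends with a reaction energy of -80.8 kcal/mol at B3LYP-D3(BJ)/def2-SVP in the gas phase, in electronic energy, between the minima at the two ends of the path. The step has a reaction energy of -84.8 kcal/mol at ωB97M-V/def2-TZVP//B3LYP-D3(BJ)/def2-SVP in the gas phase, in electronic energy, between the minima at the two ends of the path. The blind forecast of -78.0 kcal/mol for the reaction energy in electronic energy between the minima at the two ends of the path at ωB97M-V/def2-TZVP//B3LYP-D3(BJ)/def2-SVP in the gas phase came out 6.8 kcal/mol too high.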